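What sits on the reacting atoms? The step as drawn is `C=C[N:4]=[N+:9]=[N-:1].CCC/[CH:6]=[CH:3]/C>>C=C[N:4]1[N:9]=[N:1][C@@H:6](CCC)[C@@H:3]1C`. N4 of the azide carries the vinyl group and is bonded to N9, which is bonded to the terminal N1. On the alkene, C3 carries a methyl group and C6 a propyl group, and each of the two carbons keeps one hydrogen. The two groups stand trans in the starting alkene.

Which bonds have to change? N4-C3 forms and N1-C6 forms, so a ring of five atoms closes: N4, N9, N1, C6 and C3. C3-C6 drops to a single bond, and N4-N9 drops to a single bond.

As drawn, from left to right, this step is a 1,3-dipolar cycloaddition of an azide to an alkene.

How hard should that be? The forecaster reasoned that neither partner was strongly polarized and that the frontier orbital gap was wide, so the addition should be slow. It expected the alkyl groups on C3 and C6 to help a little by raising the alkene's highest occupied orbital. The vinyl group on N4 should lower the empty orbital of the azide by a small amount. An internal alkene should be harder to add to than a terminal one.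

And the energy of the whole step? The forecaster reasoned that the step would trade the alkene pi bond and a weak nitrogen-nitrogen pi component for two new carbon-nitrogen single bonds. It expected the product side to lie below the starting side. The groups on the neighbouring ring carbons should reduce that driving force slightly.

Before any number can mean something, its terms have to be fixed: unless something else is named, an energy here is an electronic energy at ωB97M-V/def2-TZVP on geometries from B3LYP-D3(BJ)/def2-SVP in the gas phase and a barrier is counted from the separated molecules.

How high, then, is the saddle point? The calculation puts it at a barrier of 20.5 kcal/mol above the separated molecules, in electronic energy at ωB97M-V/def2-TZVP//B3LYP-D3(BJ)/def2-SVP in the gas phase.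

The blind forecast of 25.0 kcal/mol for the barrier in electronic energy above the separated molecules at ωB97M-V/def2-TZVP//B3LYP-D3(BJ)/def2-SVP in the gas phase was 4.5 kcal/mol too high.

Does that figure stand apart from the choice of method? Keeping the structures of the saddle point and of the minima on both sides as B3LYP-D3(BJ)/def2-SVP gave them, the barrier in electronic energy above the separated molecules in the gas phase is 13.9 kcal/mol at B3LYP-D3(BJ)/def2-SVP, 12.6 kcal/mol at B3LYP-D3(BJ)/6-31G(d), 17.5 kcal/mol at B3LYP-D3(BJ)/def2-TZVP, 23.0 kcal/mol at M06-2X/def2-TZVP and 20.5 kcal/mol at ωB97M-V/def2-TZVP.

Is the direction of the change the same at every level? Each one can be held against the level that made the geometries. In electronic energy in the gas phase, the change from B3LYP-D3(BJ)/def2-SVP to B3LYP-D3(BJ)/6-31G(d)//B3LYP-D3(BJ)/def2-SVP lowers the barrier, counted from the separated molecules, by 1.3 kcal/mol. Next, in electronic energy in the gas phase, the change from B3LYP-D3(BJ)/def2-SVP to B3LYP-D3(BJ)/def2-TZVP//B3LYP-D3(BJ)/def2-SVP raises the barrier, counted from the separated molecules, by 3.6 kcal/mol. Then comes the remaining comparison: in electronic energy in the gas phase, the change from B3LYP-D3(BJ)/def2-SVP to M06-2X/def2-TZVP//B3LYP-D3(BJ)/def2-SVP raises the barrier, counted from the separated molecules, by 9.1 kcal/mol.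

Does a surrounding continuum move the saddle point? At B3LYP-D3(BJ)/def2-SVP, in electronic energy, a conductor-like polarizable continuum model of acetonitrile in place of the gas phase moves the barrier, counted from the separated molecules, by 0.5 kcal/mol: the two values count as about the same. A second model of that solvent can be checked too: at B3LYP-D3(BJ)/def2-SVP, in electronic energy, the SMD (solvation model based on density) continuum model of acetonitrile in place of the gas phase moves the barrier, counted from the separated molecules, by 0.7 kcal/mol: the two values count as about the same. Turning to the other solvent, at B3LYP-D3(BJ)/def2-SVP, in electronic energy, a conductor-like polarizable continuum model of toluene in place of the gas phase moves the barrier, counted from the separated molecules, by 0.4 kcal/mol: the two values count as about the same. Its second model closes the series: at B3LYP-D3(BJ)/def2-SVP, in electronic energy, the SMD (solvation model based on density) continuum model of toluene in place of the gas phase moves the barrier, counted from the separated molecules, by 0.7 kcal/mol: the two values count as about the same.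

Where does the step lead?

The geometry's own level finds a reaction energy of -24.3 kcal/mol between the minima at the two ends of the path, in electronic energy at B3LYP-D3(BJ)/def2-SVP in the gas phase.

The home level gives a reaction energy of -28.2 kcal/mol between the minima at the two ends of the path, in electronic energy at ωB97M-V/def2-TZVP//B3LYP-D3(BJ)/def2-SVP in the gas phase.

Beside these stands a reaction energy of -34.4 kcal/mol between the separate, relaxed molecules of the two sides, in electronic energy at ωB97M-V/def2-TZVP//B3LYP-D3(BJ)/def2-SVP in the gas phase.

The blind forecast of -28.0 kcal/mol for the reaction energy in electronic energy between the separate, relaxed molecules of the two sides at ωB97M-V/def2-TZVP//B3LYP-D3(BJ)/def2-SVP in the gas phase was 6.4 kcal/mol too high.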